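Notes to self on `[CH2:2]=[CH:1]/[CH:5]=[CH:6]/CCC[C:8](=[CH2:4])C=O`, so that I stop saying "the barrier" as if it were one number.

C8 carries a formyl group and the methylene end C4. A chain of three methylene groups ties C8 to C6. C6, C5, C1 and C2 make up the diene, with C2 as its methylene end. Both reacting units sit in one molecule, joined by that chain. C2-C4 forms and C6-C8 forms. C1-C5 rises to a double bond. C2-C1 drops to a single bond, C5-C6 drops to a single bond, and C4-C8 drops to a single bond. The product `O=C[C@]12CCC=C[C@H]1CCC2` has a five-membered ring fused to a six-membered ring.

How high is the saddle point of this step? Which kind of energy am I quoting, and from which zero?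

Convention for these notes: barriers are counted from the reactant at its lowest located minimum; unless something else is named they are given in electronic energy, in the gas phase, at ωB97M-V/def2-TZVP//B3LYP-D3(BJ)/def2-SVP. On that footing the step has a 25.5 kcal/mol barrier in electronic energy above the reactant at its lowest located minimum at ωB97M-V/def2-TZVP//B3LYP-D3(BJ)/def2-SVP in the gas phase.

Now the kinds of energy, one at a time. Next on the ladder comes a 26.4 kcal/mol barrier in electronic energy with zero-point energy above the reactant at its lowest located minimum at ωB97M-V/def2-TZVP//B3LYP-D3(BJ)/def2-SVP in the gas phase. Going from electronic energy to electronic energy with zero-point energy at B3LYP-D3(BJ)/def2-SVP in the gas phase moves the barrier, counted from the reactant at its lowest located minimum, by 1.0 kcal/mol, which counts as about the same.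

The enthalpy of activation is the enthalpy of the saddle point minus that of the reactant, with vibrational and thermal terms included in both. For this step the calculation has a 25.0 kcal/mol barrier in enthalpy above the reactant at its lowest located minimum at ωB97M-V/def2-TZVP//B3LYP-D3(BJ)/def2-SVP in the gas phase. Going from electronic energy to enthalpy at B3LYP-D3(BJ)/def2-SVP in the gas phase moves the barrier, counted from the reactant at its lowest located minimum, by 0.5 kcal/mol, which counts as about the same.

The next rung of the ladder has the step at a 30.0 kcal/mol barrier in free energy (harmonic, 1 atm) above the reactant at its lowest located minimum at ωB97M-V/def2-TZVP//B3LYP-D3(BJ)/def2-SVP in the gas phase. Going from electronic energy to free energy (harmonic, 1 atm) at B3LYP-D3(BJ)/def2-SVP in the gas phase raises the barrier, counted from the reactant at its lowest located minimum, by 4.5 kcal/mol.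

Now the low modes get their own treatment, and the climb comes out as a 28.7 kcal/mol barrier in free energy (low modes after Grimme, 1 atm) above the reactant at its lowest located minimum at ωB97M-V/def2-TZVP//B3LYP-D3(BJ)/def2-SVP in the gas phase. Going from electronic energy to free energy (low modes after Grimme, 1 atm) at B3LYP-D3(BJ)/def2-SVP in the gas phase raises the barrier, counted from the reactant at its lowest located minimum, by 3.3 kcal/mol.

The standard state is the remaining switch on this ladder. With the other choice, the computed values are a 30.0 kcal/mol barrier in free energy (harmonic, 1 M) above the reactant at its lowest located minimum at ωB97M-V/def2-TZVP//B3LYP-D3(BJ)/def2-SVP in the gas phase and a 28.7 kcal/mol barrier in free energy (low modes after Grimme, 1 M) above the reactant at its lowest located minimum at ωB97M-V/def2-TZVP//B3LYP-D3(BJ)/def2-SVP in the gas phase.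

One question remains: where does the count begin? So far every number has started from the reactant at its lowest located minimum. The minimum at the reactant end of the path is a starting point of its own, and from there the same saddle point has a 19.7 kcal/mol barrier in electronic energy above the minimum at the reactant end of the path at ωB97M-V/def2-TZVP//B3LYP-D3(BJ)/def2-SVP in the gas phase.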